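The bonds that have to be made and broken are named by the atom labels of the reaction as drawn: `C[C@H:3](c1ccco1)[c:2]1[n:7][o:4][c:8](=O)[o:5]1>>C[C@H:3](c1ccco1)[N:7]=[C:2]=[O:5].O=[C:8]=[O:4]`. The step drawn here, read from left to right, is a loss of carbon dioxide from a dioxazolone to an isocyanate (the Lossen type). One bond forms, C3-N7, and three bonds break, C3-C2, N7-O4 and C8-O5. In the same step, C2-O5 and O4-C8 each rise to a double bond.

The reactant, `C[C@H:3](c1ccco1)[c:2]1[n:7][o:4][c:8](=O)[o:5]1`, holds a five-membered ring of C2, N7, O4, C8 and O5. Going round that ring, N7 is bonded to O4, O4 to C8, C8 to O5 and O5 to C2, and C2 closes the ring back to N7. C8 bears one further oxygen outside the ring, as a carbonyl group. C2 bears one substituent outside the ring, through C3. N7, O4 and O5 bear no substituent.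

C3 is a stereocentre. It carries a hydrogen, a methyl group and a furan ring joined through the carbon next to that ring's oxygen. Its fourth neighbour in the reactant is C2. The furan ring and the methyl group take part in none of these bond changes.

Each ring atom can now be followed across the arrow. C2 gives up C3 and O5 stays on it, now through a double bond. N7 gives up O4 and takes C3 as its new neighbour. C8 gives up O5, and O4 stays on it, now through a double bond. The C3 substituent has thus moved from a ring carbon to the neighbouring ring nitrogen.

The ring is gone from both products. The isocyanate `C[C@@H:3]([N:7]=[C:2]=[O:5])c1ccco1` holds C2, N7 and O5 in the sequence C3, N7, C2, O5, with the hydrogen, the methyl group and the furan ring still on C3. The labelled drawing gives C3 the same handedness on both sides, with N7 in the place of C2. The carbon dioxide `O=[C:8]=[O:4]` holds C8, O4 and the carbonyl oxygen that C8 carried in the ring.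

A bond's progress is the share made of its change in Wiberg bond order from end to end of the path; the energies, electronic, in the gas phase, at B3LYP-D3(BJ)/def2-SVP, count from the minimum at the reactant end of the path. 35.4 kcal/mol is the barrier, -46.1 kcal/mol the reaction energy. The saddle point has C3-N7 at 2.25 Å (bond order 0.11), C3-C2 at 1.59 Å (bond order 0.79), N7-O4 at 1.93 Å (bond order 0.35) and C8-O5 at 2.11 Å (bond order 0.21). The 239 steps of its class, computed alike, have a median of 45% for how far the four forming and breaking bonds have come at the saddle point, and eight of ten lie between 44% and 46%; here it is 44% on the mean: this step lies at the lower edge of that span, within a point of its end. Of these steps the half with a reaction energy of -46.1 kcal/mol or under has its saddle points at a median of 45%, the other half at 45%: within a point of each other: in this class the two halves do not part; this step is of the more downhill half. The 154 classes computed alike, cut in three by their median reaction energies: in the most downhill third (-108.0 kcal/mol to -35.0 kcal/mol) the classes' saddle points lie at a median of 26%, in the middle third at 39%, in the third at the uphill end (-10.0 kcal/mol to +38.3 kcal/mol) at 51%; this step's class, at -46.1 kcal/mol, is of the first third; for related steps textbooks know this direction, the more downhill the earlier the saddle point, as the Hammond postulate. Within one point of the median of this step's class: there lie eight of ten or more of its steps, and so much a next step of the class has to allow for.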